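Let us look at what is drawn on the board before anything else. The three-atom chain `[N-:2]=[N+:7]=[O:1]` ends in N2 on one side, with the formal negative charge, and in O1 on the other, with N7 in the middle carrying the formal positive charge. Its partner is `CC(C)(C)OC(=O)[C:8](C)=[CH2:3]`, with a double bond between C3 and C8. C3 is a bare methylene end, carrying two hydrogens and no group at all. C8 carries a methyl group and the ester group, and the ester oxygen in turn carries a tert-butyl group.

The two ends of the chain can meet the two ends of the double bond in two ways. In one orientation O1 bonds to C3 and N2 bonds to C8, and we call this the substituted carbon at nitrogen path: `[N-:2]=[N+:7]=[O:1].CC(C)(C)OC(=O)[C:8](C)=[CH2:3]>>CC(C)(C)OC(=O)[C@@:8]1(C)[N:2]=[N:7][O:1][CH2:3]1`. In the other orientation O1 bonds to C8 and N2 bonds to C3, and this is the substituted carbon at oxygen path: `[N-:2]=[N+:7]=[O:1].CC(C)(C)OC(=O)[C:8](C)=[CH2:3]>>CC(C)(C)OC(=O)[C@:8]1(C)[O:1][N:7]=[N:2][CH2:3]1`. Two bonds form on each path. On each path C3-C8 drops to a single bond and O1-N7 drops to a single bond. Each product is a five-membered ring holding two nitrogens, one oxygen and two carbons. Reading around the rings, we meet C8, N2, N7, O1, C3 in one and C8, O1, N7, N2, C3 in the other. C8 keeps its methyl group and its ester group in both rings.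

From these structures alone, what should we look for? The forecaster reasoned that N2 would be the nucleophilic end of the chain and O1 the electrophilic end, which is probably mistaken, since in nitrous oxide the oxygen is usually the nucleophilic end and the terminal nitrogen the electrophilic one. It thought that the empty orbital of the alkene would sit mainly on C3, away from the carbonyl. It reasoned that this empty orbital and the occupied orbital of the chain would be the main pair (probably also a mistake, since nitrous oxide usually reacts through its own empty orbital), and, from the polarity it had assumed, that this pair would join N2 to C3 and O1 to C8. The forecaster argued that the substituted carbon would take the oxygen end at a smaller price than the nitrogen end. The forecaster expected that the substituted carbon at oxygen path would have the lower barrier.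

Unless something else is named, barriers are counted from the separated molecules and given in electronic energy, in the gas phase, at ωB97M-V/def2-TZVP//B3LYP-D3(BJ)/def2-SVP. The blind forecast that the substituted carbon at oxygen path would have the lower barrier does not hold: the barrier in electronic energy above the separated molecules at ωB97M-V/def2-TZVP//B3LYP-D3(BJ)/def2-SVP in the gas phase on the substituted carbon at oxygen path, 27.7 kcal/mol, and that on the substituted carbon at nitrogen path, 28.1 kcal/mol, are about the same.

Now we follow each path to its saddle point. On both paths the reacting atoms form a ring of five atoms at the transition state, and the carbonyl group on C8 is s-cis in both. Take the orientation with N2 on C8 and O1 on C3. On the board we write 1.98 Å for O1-C3 and 2.07 Å for N2-C8 at the transition state of the substituted carbon at nitrogen path. Now take the orientation with O1 on C8 and N2 on C3. Beside the pair we have just written goes 2.16 Å for O1-C8 and 1.92 Å for N2-C3 at the transition state of the substituted carbon at oxygen path.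

Next we set the two saddle points against their common zero. The barrier in electronic energy above the separated molecules at ωB97M-V/def2-TZVP//B3LYP-D3(BJ)/def2-SVP in the gas phase of the substituted carbon at nitrogen path and that of the substituted carbon at oxygen path lie 0.4 kcal/mol apart, which counts as about the same. The substituted carbon at oxygen path and the substituted carbon at nitrogen path lie too close to name a winner.

What, then, sets the two transition states apart? We begin with how far the new bonds have come. Bond orders are Wiberg bond orders in the IAO basis, at B3LYP-D3(BJ)/def2-SVP. The mean share of their change in bond order that the two forming bonds have made at the transition state of the substituted carbon at oxygen path, 40%, and that at the transition state of the substituted carbon at nitrogen path, 42%, are about the same. How evenly do the two new bonds move on each path? The synchronicity at the transition state of the substituted carbon at nitrogen path, 0.99, is larger than that at the transition state of the substituted carbon at oxygen path, 0.77. Inside the oxygen path we can name the two bonds. At the transition state of the substituted carbon at oxygen path, O1-C8 is less advanced than N2-C3. As for the place of each saddle point along its path, the transition state is central in both paths.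

Now the far end of each path, the rings `CC(C)(C)OC(=O)[C@]1(C)CON=N1` and `CC(C)(C)OC(=O)[C@@]1(C)CN=NO1`. What do they come to against the starting molecules? The reaction energy in electronic energy between the separate, relaxed molecules of the two sides at ωB97M-V/def2-TZVP//B3LYP-D3(BJ)/def2-SVP in the gas phase on the substituted carbon at nitrogen path, -8.9 kcal/mol, is higher than that on the substituted carbon at oxygen path, -10.5 kcal/mol.

One more look at the saddle points. The geometries come with barriers of their own. The barrier in electronic energy above the separated molecules at B3LYP-D3(BJ)/def2-SVP in the gas phase on the substituted carbon at oxygen path, 22.0 kcal/mol, is lower than that on the substituted carbon at nitrogen path, 23.4 kcal/mol.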